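The question: which bonds change in the step `C/[C:11]([CH:2]=[CH2:6])=[CH:4]/[CH:5]=[CH:7]\[CH3:10]>>C[C:11](=[CH:2]/[CH3:6])/[CH:4]=[CH:5]\[CH:7]=[CH2:10]`, and what barrier does the calculation give for it?

In the reactant `[CH2:6]=[CH:2]/[C:11](C)=[CH:4]\[CH:5]=[CH:7]/[CH3:10]` the reacting atoms are the two ends of an open chain of seven carbons, which runs C10, C7, C5, C4, C11, C2, C6. C10 is a methyl carbon bonded to C7, and H10 is one of its three hydrogens. C6 is a methylene end bonded to C2. C2, C4, C5 and C7 each bear one hydrogen. The chain is a triene: C2-C6, C4-C11 and C7-C5 are drawn double, and C11-C2, C5-C4 and C10-C7 are drawn single. Its one substituent is a second methyl group, which stands on C11, the chain atom next to C2.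

As drawn, from left to right, this step is a [1,7]-sigmatropic hydrogen shift.

H10 is the atom that changes partners: the H10-C10 bond breaks and the H10-C6 bond forms. Each carbon-carbon bond of the chain between these two ends changes as well. C2-C6 drops to a single bond, C11-C2 rises to a double bond, C4-C11 drops to a single bond, C5-C4 rises to a double bond, C7-C5 drops to a single bond, and C10-C7 rises to a double bond. No bond to the methyl group on C11 changes. In the product `[CH2:10]=[CH:7]/[CH:5]=[CH:4]\[C:11](C)=[CH:2]/[CH3:6]`, also an open triene, C10 is a methylene end and C6 is a methyl carbon that holds the former H10.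

Counted from the reactant at its lowest located minimum: electronic energies, gas phase, geometries from B3LYP-D3(BJ)/def2-SVP throughout. This step's barrier is 26.6 kcal/mol at B3LYP/def2-SVP and 24.3 kcal/mol at B3LYP-D3(BJ)/def2-SVP: it moves by -2.3 kcal/mol. Eight of ten of the 210 steps of its class computed alike show a move between -4.8 kcal/mol and -1.0 kcal/mol, with a median of -2.5 kcal/mol: this step lies inside that span. The barrier at B3LYP/def2-SVP with the class's median added came within 2.3 kcal/mol of the barrier at B3LYP-D3(BJ)/def2-SVP in eight of ten or more of these steps: allow for as much on a next step of the class. For this step the sum is 24.1 kcal/mol and the barrier at B3LYP-D3(BJ)/def2-SVP 24.3 kcal/mol: 0.2 kcal/mol apart, within the allowance; with nothing added the two barriers lie 2.3 kcal/mol apart; this step is one of the 210 steps counted.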